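The step reads `CC(=O)/[CH:1]=[CH:6]/[CH:4]=[CH2:9].COC(OC)[CH:5]=[O:2]>>COC(OC)[C@@H:5]1[C@@H:1](C(C)=O)[CH:6]=[CH:4][CH2:9][O:2]1`. C1 carries the acetyl group and stands at one end of a chain of four carbons, C1, C6, C4 and C9; C9 is the methylene end of that chain, and C6 and C4 carry hydrogen alone. O2 is the carbonyl oxygen of the aldehyde, and its carbon, C5, bears the dimethoxymethyl group and one hydrogen. As drawn, from left to right, this step is a hetero-Diels-Alder reaction of a diene with a heterodienophile. C1-C5 forms and C9-O2 forms, so the product holds a ring of six atoms: O2, C5, C1, C6, C4 and C9. C1-C6 drops to a single bond, C4-C9 drops to a single bond, C5-O2 drops to a single bond, and C6-C4 rises to a double bond. The transition state has the shape exo, with dimethoxymethyl as the reference group, and its acetyl carbonyl group is s-trans to the reacting C1-C6 double bond.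

How high is the barrier to this change? Which kind of energy is meant by that question, and from which starting point is the height counted? A review has to name both whenever it quotes the number.

To fix the terms, unless something else is named, an energy here is an electronic energy at ωB97M-V/def2-TZVP on geometries from B3LYP-D3(BJ)/def2-SVP in the gas phase and a barrier is counted from the separated molecules. On that footing the calculation gives a barrier of 20.7 kcal/mol in electronic energy above the separated molecules at ωB97M-V/def2-TZVP//B3LYP-D3(BJ)/def2-SVP in the gas phase. The vibrational zero point is the next term in line, and it brings a barrier of 23.5 kcal/mol in electronic energy with zero-point energy above the separated molecules at ωB97M-V/def2-TZVP//B3LYP-D3(BJ)/def2-SVP in the gas phase.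

The enthalpy of activation is the difference in enthalpy between the transition state and the starting point of the count. For this saddle point the computed value is a barrier of 22.3 kcal/mol in enthalpy above the separated molecules at ωB97M-V/def2-TZVP//B3LYP-D3(BJ)/def2-SVP in the gas phase. Free energy then enters with a barrier of 37.8 kcal/mol in free energy (harmonic, 1 atm) above the separated molecules at ωB97M-V/def2-TZVP//B3LYP-D3(BJ)/def2-SVP in the gas phase. The treatment of the low modes is a further choice, and it yields a barrier of 38.4 kcal/mol in free energy (low modes after Grimme, 1 atm) above the separated molecules at ωB97M-V/def2-TZVP//B3LYP-D3(BJ)/def2-SVP in the gas phase. What of the standard state? The harmonic treatment now has a barrier of 35.9 kcal/mol in free energy (harmonic, 1 M) above the separated molecules at ωB97M-V/def2-TZVP//B3LYP-D3(BJ)/def2-SVP in the gas phase. The treatment of the low modes gives a barrier of 36.5 kcal/mol in free energy (low modes after Grimme, 1 M) above the separated molecules at ωB97M-V/def2-TZVP//B3LYP-D3(BJ)/def2-SVP in the gas phase.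

So far every count has begun at the separated molecules. The two partners also form a complex, and that complex offers a second starting point. From it the calculation has a barrier of 25.3 kcal/mol in electronic energy above the complex of the two partners at ωB97M-V/def2-TZVP//B3LYP-D3(BJ)/def2-SVP in the gas phase. The free-energy count from the same complex stands at a barrier of 29.1 kcal/mol in free energy (low modes after Grimme, 1 atm) above the complex of the two partners at ωB97M-V/def2-TZVP//B3LYP-D3(BJ)/def2-SVP in the gas phase. How far apart do the two starting points lie? Counted from the complex of the two partners the barrier in electronic energy at B3LYP-D3(BJ)/def2-SVP in the gas phase is 7.8 kcal/mol higher than counted from the separated molecules. One caution: in a basis of this size each partner borrows the other's basis functions once the two are close, which lowers the complex and the transition state by a few kcal/mol against the separated molecules (basis-set superposition).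

The path ends with a reaction energy of -20.4 kcal/mol in electronic energy between the minima at the two ends of the path at ωB97M-V/def2-TZVP//B3LYP-D3(BJ)/def2-SVP in the gas phase. The same path shows a reaction energy of -17.2 kcal/mol in electronic energy between the minima at the two ends of the path at B3LYP-D3(BJ)/def2-SVP in the gas phase.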